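How much can a group on the ring carbon opposite the azide move the barrier for that azide closing onto its neighbouring ring nitrogen?

All twelve members run the same step. Acetoxymethyl serves as the sample: `CC(=O)OCc1cc[c:4]([N:2]=[N+:9]=[N-:3])[n:5]c1>>CC(=O)OCc1cc[c:4]2[n:2][n:9][n:3][n:5]2c1`. The azide sits on C4, and the ring nitrogen N5 is bonded to C4. The azide chain runs N2, N9, N3, with N2 attached to C4. As drawn, one bond forms, N5-N3, and none breaks. The product carries a five-membered ring fused to the original six-membered ring, and the two rings share one nitrogen and one carbon.

What differs is the group on the ring carbon across from C4. One ring carbon lies between that group and N5, and two lie between it and C4. Sorted by what is attached to the ring, methyl, isobutyl, tert-butyl and cyclobutyl are plain saturated carbon groups. Acetoxymethyl and methoxymethyl carry an oxygen on the carbon attached to the ring. Ethoxycarbonyl attaches through a carbonyl carbon. Oxazol-2-yl and 3-fluorophenyl attach a second ring directly. Ethoxy, isopropoxy and methoxycarbonyloxy attach through oxygen. Do these groupings sort the barriers?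

Now the heights. Barriers are counted from the reactant at its lowest located minimum; unless something else is named they are given in electronic energy, in the gas phase, at ωB97M-V/def2-TZVP//B3LYP-D3(BJ)/def2-SVP.

Acetoxymethyl goes beside isobutyl: the barrier in electronic energy above the reactant at its lowest located minimum at ωB97M-V/def2-TZVP//B3LYP-D3(BJ)/def2-SVP in the gas phase for the acetoxymethyl member, 20.2 kcal/mol, and that for the isobutyl member, 20.2 kcal/mol, are about the same. Setting the carbonyl attachment beside a saturated group, the barrier in electronic energy above the reactant at its lowest located minimum at ωB97M-V/def2-TZVP//B3LYP-D3(BJ)/def2-SVP in the gas phase for the ethoxycarbonyl member, 20.1 kcal/mol, and that for the tert-butyl member, 19.6 kcal/mol, are about the same. Turning to methoxymethyl and oxazol-2-yl, the barrier in electronic energy above the reactant at its lowest located minimum at ωB97M-V/def2-TZVP//B3LYP-D3(BJ)/def2-SVP in the gas phase for the methoxymethyl member, 19.9 kcal/mol, and that for the oxazol-2-yl member, 20.2 kcal/mol, are about the same. The next pair mixes a directly attached ring with an oxygen attachment: the barrier in electronic energy above the reactant at its lowest located minimum at ωB97M-V/def2-TZVP//B3LYP-D3(BJ)/def2-SVP in the gas phase for the 3-fluorophenyl member, 20.2 kcal/mol, and that for the methoxycarbonyloxy member, 20.6 kcal/mol, are about the same. Isopropoxy and cyclobutyl come next: the barrier in electronic energy above the reactant at its lowest located minimum at ωB97M-V/def2-TZVP//B3LYP-D3(BJ)/def2-SVP in the gas phase for the isopropoxy member, 20.1 kcal/mol, and that for the cyclobutyl member, 19.9 kcal/mol, are about the same. The last pair is ethoxy and methyl: the barrier in electronic energy above the reactant at its lowest located minimum at ωB97M-V/def2-TZVP//B3LYP-D3(BJ)/def2-SVP in the gas phase for the methyl member, 19.9 kcal/mol, is lower than that for the ethoxy member, 21.4 kcal/mol. All twelve span a range of 1.8 kcal/mol between the lowest and the highest value of the barrier in electronic energy above the reactant at its lowest located minimum at ωB97M-V/def2-TZVP//B3LYP-D3(BJ)/def2-SVP in the gas phase in the series.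

What does the reaction energy look like across the groupings? The ethoxy azide has a reaction energy of -5.4 kcal/mol in electronic energy between the separate, relaxed molecules of the two sides at ωB97M-V/def2-TZVP//B3LYP-D3(BJ)/def2-SVP in the gas phase for the ethoxy member. Methoxycarbonyloxy, also attached through oxygen, has a reaction energy of -3.3 kcal/mol in electronic energy between the separate, relaxed molecules of the two sides at ωB97M-V/def2-TZVP//B3LYP-D3(BJ)/def2-SVP in the gas phase for the methoxycarbonyloxy member. Among the carbon attachments, the calculation puts tert-butyl at a reaction energy of -5.8 kcal/mol in electronic energy between the separate, relaxed molecules of the two sides at ωB97M-V/def2-TZVP//B3LYP-D3(BJ)/def2-SVP in the gas phase for the tert-butyl member. Ethoxycarbonyl comes with a reaction energy of -3.6 kcal/mol in electronic energy between the separate, relaxed molecules of the two sides at ωB97M-V/def2-TZVP//B3LYP-D3(BJ)/def2-SVP in the gas phase for the ethoxycarbonyl member.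

Next, the saddle point itself. One convention for these notes: by bond order is meant the Wiberg bond order in the IAO basis, by charge the IAO charge, at B3LYP-D3(BJ)/def2-SVP. Where does the step stand when the barrier top is reached? The transition state is early in all twelve members. What is the distance across the forming bond? Three members give a sample: N5-N3 at 1.99 Å at the transition state of the tert-butyl member, N5-N3 at 1.97 Å at the transition state of the ethoxy member and N5-N3 at 1.96 Å at the transition state of the methoxycarbonyloxy member.

Last, the charge on the azide's end atom, N3, in a carbonyl attachment and an oxygen attachment: the calculation has -0.06 e on N3 at the transition state of the ethoxycarbonyl member and -0.09 e on N3 at the transition state of the ethoxy member.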